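`O=[C:5]1[CH:4]=[C:1](c2ccccc2)[C@@H:3]1Cl`

A chlorine atom and a hydrogen sit on C3, a phenyl group sits on the neighbouring C1, a lone hydrogen sits on C4, and the carbonyl oxygen sits on C5. The four ring carbons of the reactant make up one four-membered ring. C3 is the one stereocentre of the molecule. C5-C3 is the single bond that joins the carbonyl carbon to the carbon bearing chlorine, and C4-C1 is the double bond of the ring. The step as drawn is `O=[C:5]1[CH:4]=[C:1](c2ccccc2)[C@@H:3]1Cl>>O=[C:5]=[CH:4]/[C:1](c1ccccc1)=[CH:3]\Cl`. The step drawn here, read from left to right, is an electrocyclic ring opening of a cyclobutenone to a vinylketene.

Read from the two structures, C5-C3 breaks. C5-C4 rises to a double bond, C1-C3 rises to a double bond, and C4-C1 drops to a single bond. Of these four bonds, three join the same atoms on both sides and differ in order. No new bond forms between atoms that were apart. The chlorine stays on C3, the phenyl group stays on C1, and the oxygen on C5 ends as the terminal atom of a ketene unit. The right-hand structure holds no ring apart from the phenyl group.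

From these structures the forecaster pictured the twisting of C3 and C5 about the breaking bond as one event with one saddle point, and it expected a path in one stage. The forecaster thought that opening the ring and forming the ketene would keep the barrier under that of a simple bond homolysis. It reasoned that the phenyl group on C1 would share in the delocalization of the transition state and should lower the cost. The forecaster judged the chlorine on C3 to be the decisive group. It reasoned that the chlorine would have to turn inward toward the ketene arm, and it expected that motion to cost energy. The forecaster expected a barrier above that of a plain cyclobutenone opening. The forecaster reasoned that the gain from opening the ring would roughly balance the conversion of a ketone into a ketene. It concluded that the reaction would be close to thermoneutral, and it expected a central transition state.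

The path itself comes next, from the reactant end onward. Barriers are counted from the minimum at the reactant end of the path; unless something else is named they are given in electronic energy, in the gas phase, at B3LYP-D3(BJ)/def2-SVP. The charges are IAO charges and the bond orders are of Wiberg's kind, in the IAO basis. The bond to watch throughout is C5-C3, the one that breaks. 6% into the stretch of the path in which the bonds change, the electronic energy at B3LYP-D3(BJ)/def2-SVP in the gas phase stands at 13.7 kcal/mol above the minimum at the reactant end of the path; C5-C3 is 1.69 Å long (bond order 0.83).

Where on this stretch does the transition state lie? The transition state lies at 57% of the stretch of the path in which the bonds change. At what point has the breaking bond gone through the middle of its change? C5-C3 is half changed at 49% of that stretch. The blind forecast that the transition state would be central does not hold: judged by how far the bond changes have come, the transition state is late.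

How high is the saddle point? The climb to it comes to a 32.5 kcal/mol barrier in electronic energy above the minimum at the reactant end of the path at B3LYP-D3(BJ)/def2-SVP in the gas phase. A second evaluation of the same climb yields a 34.5 kcal/mol barrier in electronic energy above the minimum at the reactant end of the path at ωB97M-V/def2-TZVP//B3LYP-D3(BJ)/def2-SVP in the gas phase. Regarding the height, the blind forecast of 33.0 kcal/mol for the barrier in electronic energy above the minimum at the reactant end of the path at B3LYP-D3(BJ)/def2-SVP in the gas phase lies 0.5 kcal/mol over the calculated value and counts as a hit. The blind forecast that the path would run in one stage holds: the path has a single stage.

Beyond the saddle point the bond to watch is again C5-C3. 96% into the stretch of the path in which the bonds change, the electronic energy at B3LYP-D3(BJ)/def2-SVP in the gas phase stands at 23.1 kcal/mol above the minimum at the reactant end of the path; C5-C3 is 2.50 Å long (bond order 0.11). The point at 96% of that stretch is not the path's end: its energy stands 23.5 kcal/mol above the minimum at the product end of the path. The calculation finds a -0.4 kcal/mol reaction energy in electronic energy between the minima at the two ends of the path at B3LYP-D3(BJ)/def2-SVP in the gas phase.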